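Look at the reaction on the board: `C[C@@:8]1(c2ccc([N+](=O)[O-])cc2)[CH:2]=[CH:7][O:3]1>>C/[C:8](c1ccc([N+](=O)[O-])cc1)=[CH:2]/[CH:7]=[O:3]`. Start with the groups on the reacting atoms. What does C8 carry? A methyl group and a phenyl ring, and that phenyl ring bears a nitro group para to C8. C8 is also bonded to O3 and to C2, so it has four different neighbours and is a stereocentre in the reactant as drawn. And next to C8? C2 carries one hydrogen, and it is joined by the double bond of the small ring to C7, which also carries one hydrogen. O3 links C7 back to C8. Count round that ring: C8, C2, C7, O3. You have a four-membered ring with one oxygen in it and one double bond.

Now the right-hand side. Where has the ring gone? The product is an open chain. The methyl group and the nitrophenyl ring stay on C8, but C8 now has three neighbours and is a stereocentre no longer. C7 is an aldehyde carbon with O3 as its carbonyl oxygen, so you are looking at an unsaturated aldehyde.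

Which bonds change? Compare the two sides atom by atom. O3-C8 breaks, and it is the one bond that is lost. No new pair of atoms becomes bonded. O3-C7 rises to a double bond. C2-C8 rises to a double bond. C7-C2 drops to a single bond. No hydrogen changes its atom, and the nitro group stays as drawn. How high is the pass that separates the four-membered ring from the open chain?

Each number in a solvent rests on single points at the gas-phase geometries, in electronic energy at B3LYP-D3(BJ)/def2-SVP, and is set against the gas phase; the barrier is counted from the minimum at the reactant end of the path; up to 0.5 kcal/mol counts as about the same. For this ring opening the calculation gives a barrier of 22.4 kcal/mol in the gas phase. Acetonitrile lowers the barrier by 1.9 kcal/mol in the conductor-like model and lowers it by 1.6 kcal/mol in SMD. Toluene lowers the barrier by 1.0 kcal/mol in the conductor-like model and lowers it by 0.8 kcal/mol in SMD. Acetonitrile leaves the barrier 0.9 kcal/mol below where toluene leaves it, both in the conductor-like model. Charges are IAO charges. The labelled atoms are C8, the ring carbon with the methyl group and the nitrophenyl ring, C2 and C7, the two carbons of the ring double bond, and O3, the ring oxygen; at them O3-C8 breaks, O3-C7 and C2-C8 rise to double bonds, and C7-C2 drops to a single bond. Signs aside, the labelled atoms bear 0.22 e more charge at the transition state than at the reactant end of the path. Take 100 steps computed alike whose labelled atoms bear over 0.10 e more charge, signs aside, at the transition state: acetonitrile in the conductor-like model lowers the barrier in 64 of them, leaves it about the same in 20 and raises it in 16; this step is among the 64 with the lower barrier; in SMD acetonitrile lowers this step's barrier.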